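`C[N+:9](=[CH2:4])[CH-:1]/[CH:7]=[C:2](/[N+](=O)[O-])[CH3:10]`

Both reactions move one hydrogen along the same skeleton: H10 leaves the methyl carbon C10 and ends on the methylene carbon C4, which is bonded to N9. The nitro member is drawn as `C[N+:9](=[CH2:4])[CH-:1]/[CH:7]=[C:2](/[N+](=O)[O-])[CH3:10]>>C[N:9]([CH3:4])/[CH:1]=[CH:7]\[C:2]([N+](=O)[O-])=[CH2:10]`, and the 3-nitrophenyl member as `C[N+:9](=[CH2:4])[CH-:1]/[CH:7]=[C:2](/c1cccc([N+](=O)[O-])c1)[CH3:10]>>C[N:9]([CH3:4])/[CH:1]=[CH:7]\[C:2](c1cccc([N+](=O)[O-])c1)=[CH2:10]`. In each of them H10-C10 breaks and H10-C4 forms in the same step. Across the chain that joins the two carbons, C10-C2 rises to a double bond, C2-C7 drops to a single bond, C7-C1 rises to a double bond and N9-C4 drops to a single bond.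

What differs is the group on C2. In one member C2 carries a nitro group directly. In the other it carries a benzene ring, and the nitro group stands on that ring, with ring carbons between it and C2. Neither group gains or loses a bond in the drawn reaction. C2 itself is bonded to C10, the carbon that loses H10, while C7, C1 and N9 lie between C2 and C4, the carbon that receives it.

The exchange of groups leaves several questions open. How high is the barrier in each member? How far has H10 travelled at each transition state? What charge does the receiving carbon carry there? Where does each path end?

What follows is electronic energy at ωB97M-V/def2-TZVP on geometries from B3LYP-D3(BJ)/def2-SVP in the gas phase, with each barrier counted from the minimum at the reactant end of the path, wherever nothing else is named. On this footing, from the 3-nitrophenyl member to the nitro member the barrier in electronic energy above the minimum at the reactant end of the path at ωB97M-V/def2-TZVP//B3LYP-D3(BJ)/def2-SVP in the gas phase goes up by 1.9 kcal/mol, from 5.1 kcal/mol to 7.0 kcal/mol.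

For the saddle points, bond orders are Wiberg bond orders in the IAO basis and charges are IAO charges, at B3LYP-D3(BJ)/def2-SVP. Along the reaction coordinate, the transition state is early in both members. What, then, does H10-C10 look like in the two members, with the group standing beside C10? In the optimised structures, the two members are about the same in the H10-C10 distance, the charge on H10 and the charge on C10, all at the transition state.

And H10-C4, at the other end of the chain? Here the calculation finds that H10-C4 at the transition state of the nitro member, 1.46 Å, is shorter than that bond at the transition state of the 3-nitrophenyl member, 1.50 Å. At C4 itself, the charge on C4 at the transition state of the nitro member, -0.25 e, is more positive than that at the transition state of the 3-nitrophenyl member, -0.29 e.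

How do the two bonds to H10 stand within each member? In the nitro structure, H10-C10 at the transition state of the nitro member, 1.30 Å, is shorter than H10-C4, 1.46 Å. In the 3-nitrophenyl structure, H10-C4 at the transition state of the 3-nitrophenyl member, 1.50 Å, is longer than H10-C10, 1.28 Å. Measured by progress, H10-C10 and H10-C4 are about equally far along at the transition state of the nitro member, and H10-C10 and H10-C4 are about equally far along at the transition state of the 3-nitrophenyl member.

Both paths end at the dienes with the new double bond C10-C2, and the computed end points can be set side by side: the reaction energy in electronic energy between the minima at the two ends of the path at ωB97M-V/def2-TZVP//B3LYP-D3(BJ)/def2-SVP in the gas phase for the 3-nitrophenyl member, -25.3 kcal/mol, is lower than that for the nitro member, -19.9 kcal/mol.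

The geometries carry barriers of their own. For the record of that calculation, there is a barrier of 5.1 kcal/mol in electronic energy above the minimum at the reactant end of the path at B3LYP-D3(BJ)/def2-SVP in the gas phase for the nitro member. Beside it stands a barrier of 3.3 kcal/mol in electronic energy above the minimum at the reactant end of the path at B3LYP-D3(BJ)/def2-SVP in the gas phase for the 3-nitrophenyl member.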